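`C[CH2:5][C:9](=O)[CH:8]=[N+:6]=[N-:1]`

Notes to self on this one. Read along the chain: an ethyl group, a carbonyl carbon, a diazo carbon. C9 is the carbonyl carbon, and it carries the oxygen, C8 and the methylene end of the ethyl group, which is C5. C5 carries two hydrogens and the methyl group. C8 carries one hydrogen and the diazo group, with the formal plus charge on the inner nitrogen N6 and the formal minus charge on the outer nitrogen N1. Overall the molecule is a neutral diazo ketone, `CCC(=O)C=[N+]=[N-]`.

The step as drawn: `C[CH2:5][C:9](=O)[CH:8]=[N+:6]=[N-:1]>>C[CH2:5][CH:8]=[C:9]=O.[N:6]#[N:1]`. As drawn, from left to right, this step is a Wolff rearrangement.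

One molecule goes in and two come out: the ketene `C[CH2:5][CH:8]=[C:9]=O` and dinitrogen `[N:6]#[N:1]`. Two bonds break and one forms. C8-N6 breaks, which takes N6 and N1 away from the carbon chain as a molecule of their own. N6-N1 is drawn double in the reactant and triple in dinitrogen. C5-C9 breaks, so the ethyl group parts from the carbonyl carbon. C5-C8 forms, so that same group is now attached to the old diazo carbon. C9-C8 rises to a double bond. The oxygen stays on C9, its bond drawn double on both sides, and the hydrogens stay where they were. In the new chain C8 stands between C5 and C9, and it bears the hydrogen, the ethyl group and the double bond to C9, while C9 bears two double bonds, one to C8 and one to the oxygen.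

Geometries from B3LYP-D3(BJ)/def2-SVP; on them electronic energies in the gas phase, barriers from the reactant at its lowest located minimum. This step's barrier reads 44.5 kcal/mol at B3LYP-D3(BJ)/def2-SVP and 38.4 kcal/mol at B3LYP-D3(BJ)/def2-TZVP, a move by -6.1 kcal/mol. Eight of ten of the 97 steps of its class computed alike show a move between -6.3 kcal/mol and -4.9 kcal/mol, with a median of -5.7 kcal/mol: this step lies inside that span. The barrier at B3LYP-D3(BJ)/def2-SVP with the class's median added came within 0.8 kcal/mol of the barrier at B3LYP-D3(BJ)/def2-TZVP in eight of ten or more of these steps: allow for as much on a next step of the class. For this step too the sum came within the allowance: 38.8 kcal/mol, 0.4 kcal/mol from its barrier at B3LYP-D3(BJ)/def2-TZVP.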